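Let us begin with the groups on the reacting atoms, and here is the drawing: `COc1cccc([C:4]#[CH:1])c1.C[BH:2]C>>COc1cccc(/[CH:4]=[CH:1]/[B:2](C)C)c1`. C4 is an alkyne carbon that bears the benzene ring, and that ring carries a methoxy group meta to the alkyne. C1, at the other end of the triple bond, bears one hydrogen. B2 bears two methyl groups and H2. Partner A is `[CH:1]#[C:4]c1cccc(OC)c1`, which bears C1 and C4, and partner B is `C[BH:2]C`, which bears B2 and H2. The step drawn here, read from left to right, is a hydroboration of an alkyne by a free monomeric borane, boron and hydrogen adding to one side over four centres.

Reading across the arrow, C1-B2 forms, C4-H2 forms and B2-H2 breaks. The triple bond between C1 and C4 is drawn as a double bond in the product. H2 ends up on the carbon that bears the ring, and boron ends up on the carbon at the end of the chain.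

Before we fill the whiteboard with questions, we fix one convention: the bond orders are of Wiberg's kind, in the IAO basis and the charges are IAO charges, at B3LYP-D3(BJ)/def2-SVP. Now the questions. How does each of these bonds stand at the saddle point? Which partner gives electrons, and which takes them up? What does it cost to bend each partner into shape? How high is the barrier, and where does the step end?

We start with the geometry. The optimised saddle point has C1-B2 at 1.80 Å and C4-H2 at 1.95 Å and B2-H2 at 1.24 Å at the transition state. For the bond that has to break, we write beside this B2-H2 at 1.22 Å at the reactant end of the path. The path ends with C1-B2 at 1.55 Å at the product end of the path and C4-H2 at 1.10 Å.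

Now we ask how far each bond has come. C1-B2 stands at 46% of its change in bond order at the transition state, and C4-H2 stands at 9% of its change in bond order. B2-H2 stands at 17% of its change in bond order. At the transition state, C1-B2 is further along than C4-H2. Where does that put the saddle point between the two ends? On average the three forming and breaking bonds stand at 24% of their change in bond order at the transition state, and the saddle point is early.

Next we follow the electrons. Partner A has given up 0.26 e of charge at the transition state, and partner B has taken up 0.26 e of charge at the transition state. On boron itself, we set B2 with a charge of 0.22 e at the reactant end of the path beside B2 with a charge of 0.03 e at the transition state.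

Turning to energies, unless something else is named, barriers are counted from the complex of the two partners and given in electronic energy, in the gas phase, at PBE0-D3(BJ)/def2-TZVP//B3LYP-D3(BJ)/def2-SVP. We take the cost of bending the partners before the barrier itself. The electronic distortion energy of partner B at B3LYP-D3(BJ)/def2-SVP in the gas phase, 18.2 kcal/mol, is larger than that of partner A, 6.4 kcal/mol. Against that bill stands an electronic interaction energy of -23.8 kcal/mol between the two distorted partners at the transition state at B3LYP-D3(BJ)/def2-SVP in the gas phase.

How high is the climb, then? Keeping the structures of the saddle point and of the minima on both sides as B3LYP-D3(BJ)/def2-SVP gave them, the barrier in electronic energy above the complex of the two partners in the gas phase is 6.0 kcal/mol at B3LYP-D3(BJ)/def2-SVP, 8.8 kcal/mol at B3LYP-D3(BJ)/def2-TZVP, 8.2 kcal/mol at M06-2X/6-311+G(d,p), 8.0 kcal/mol at ωB97X-D/def2-TZVP and 2.3 kcal/mol at PBE0-D3(BJ)/def2-TZVP. And where does the step end? The calculation arrives at a reaction energy that comes to -51.6 kcal/mol in electronic energy between the minima at the two ends of the path at PBE0-D3(BJ)/def2-TZVP//B3LYP-D3(BJ)/def2-SVP in the gas phase.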